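A: Here is the step as drawn: `C1(CCC(CC1)[N:3](CCC)CCC)=C(C#C)C#C.[CH3:7][Cl:8]>>[CH3:7][N+:3](CCC)(CCC)C1CCC(CC1)=C(C#C)C#C.[Cl-:8]` N3 carries two propyl groups and a ring carbon. The ring has six members and carries an exocyclic double bond to a carbon bearing two ethynyl groups.

B: And the other partner?

A: C7 bears three hydrogens and Cl8. Between the two sides N3-C7 forms and C7-Cl8 breaks. In the product N3 bears four carbons and a formal positive charge, and Cl8 stands alone as chloride. What happens here is an SN2 attack on an alkyl halide by a tertiary amine.

B: How high does the barrier lie, then? Is there one number for it? Which kind of energy, and counted from where?

A: To fix terms, gas-phase electronic energy is meant, measured from the separated molecules, unless said otherwise. The source of both energies and geometries is OrbMol v2, which is a neural network potential. This step has a 26.8 kcal/mol barrier, in electronic energy, above the isolated molecules. The barrier rests on a single initial conformer.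

B: What happens beyond the bare electronic energy?

A: The treatment after Grimme places each vibration's entropy between that of a harmonic oscillator and that of a free rotor, the softer vibrations closer to the rotor, while zero-point energy and enthalpy stay harmonic. With that treatment this step has a 40.9 kcal/mol barrier, in free energy (Grimme's treatment of low modes, at 298 K and 1 atm), above the isolated molecules.

B: How large is the shift between those two kinds?

A: On the scale of free energy, the barrier counted from the separate molecules is 14.1 kcal/mol higher than in electronic energy.

B: Where else can the count begin?

A: The two partners can also be taken as one associated pair. From that pair the step has a 29.4 kcal/mol barrier, in electronic energy, above the complex of the two partners. Counting from the complex of both partners instead of the isolated molecules puts 2.6 kcal/mol on the electronic barrier.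

B: And the free energy on that count?

A: There this step has a 33.9 kcal/mol barrier, in free energy, above the complex of the two partners. The potential stands in for ωB97M-V/def2-TZVPD.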